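The bonds stay the same on both sides of this step, and the start and the end are drawn alike: `[c:6]1([c:3]([cH:2]ccc1)-[c:10]1[n:4]nc2c(C(C)(C)OC2(C)C)[n+:7]1[O-:8])[N+:1](=[O:5])[O-]`. You asked what it costs to swing these two rings past each other, and the answer begins at the bond C3-C10, which joins a benzene ring to a triazine ring. The triazine ring shares an edge with a ring holding an oxygen and methyl groups, and that part sits away from the moving bond. The motion is a rotation around the bond between two aromatic rings, through the flat form. Of the four atoms beside the axis, N7 bears an N-oxide oxygen, N4 is bare, C6 bears a nitro group and C2 bears a hydrogen. In the flat form C6 lines up with N4, and C2 with N7. Keep those pairings in mind, and watch the nitro group and O8 as the rings turn. The neural network potential OrbMol v2 provided the energies and structures. A forecaster worked from the drawing alone.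

The forecaster reasoned that the nitro group could not share a plane with the heterocycle at the start, where it would press on N4 or O8. It judged that turning the rings apart also let the partly negative O8 rest near the electron-poor nitro nitrogen, a small bonus for the minimum. It weighed against this the conjugation across C3-C10 and a weak attraction between H2 and O8, and it settled on a compromise twist, with the nitro group also turned well out of its ring. In the flat form it considered the arrangement favourable, with H2 facing O8 and the nitro group meeting only the lone pair of N4. It pictured the nitro group swinging almost upright to its ring there, its oxygens straddling N4 above and below, at a price in its own conjugation and some lone-pair repulsion. It took the regained conjugation between the rings and the contact between H2 and O8 to repay much of that price, and it called the barrier modest.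

Here is what came back, geometry first. The twist of one ring against the other moves from about 55° through 0° in the transition structure to about 55°. The group joined through C6-N1 turns as well. On the twist at the start the forecaster offered 52°, which is about 3° too narrow. Now follow the contacts along the passage. At the transition state, where C6 meets N4, N1···N4 is down to 2.56 Å. Where C2 passes N7, the nearest approach is H2···O8 at 2.02 Å. C3-C10 is 1.48 Å at all three points. Turn next to the cost. Barriers count from the starting minimum, as gas-phase electronic energy, unless said otherwise. The climb from there is a 9.0 kcal/mol barrier in electronic energy. One initial conformer underlies the barrier. With heat included, the passage carries 9.4 kcal/mol as the free energy of activation at 298 K (Grimme's treatment of low modes). The forecast of 4.0 kcal/mol for the barrier in electronic energy was 5.0 kcal/mol too low. The potential mimics ωB97M-V with def2-TZVPD. Last, compare the two ends of the step. End minus start comes to 0.0 kcal/mol in electronic energy, and the two count as level. In free energy at 298 K the end lies at 0.1 kcal/mol against the start. One boundary belongs to this route. The passage with C6 facing N7 was not computed.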